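Two bonds have to change in `CCC[CH2:1][C:7][O:6]C>>CCC/[CH:1]=[CH:7]/[O:6]C`: H1-C7 forms and H1-C1 breaks. What can be trusted from the drawing alone? On the left, C7 carries only two bonds, one to C1 and one to O6, and it bears no hydrogen. C1 carries the propyl chain, C7 and two hydrogens, and H1 is one of those two. On the right, H1 is bonded to C7, so this hydrogen has to pass from C1 to its neighbour. Counted at C7, the bonds to hydrogen go from none to one; counted at C1, they go from two to one. C1-C7 rises to a double bond. The propyl chain and the methyl group on O6 are drawn alike on both sides.

The step drawn here, read from left to right, is a 1,2-shift of hydrogen in a singlet carbene.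

The drawing stops there, and it leaves questions open. How high is the saddle point between the two ends? At which level does that height stand? What does each other level do to it, and what is the size of each shift?

Before any number is accepted, its origin has to be pinned down. The saddle point and the minima on both sides were optimised at B3LYP-D3(BJ)/def2-SVP. Every other level here is a single point on those geometries, with nothing optimised again. For the energies, one convention applies: unless something else is named, an energy here is an electronic energy at B3LYP-D3(BJ)/def2-SVP in the gas phase, and a barrier is counted from the reactant at its lowest located minimum.

Now the test of the level. The first replacement keeps the geometries and gives this: set against B3LYP-D3(BJ)/def2-SVP, M06-2X/6-311+G(d,p)//B3LYP-D3(BJ)/def2-SVP moves the barrier, counted from the reactant at its lowest located minimum, by 0.4 kcal/mol, which counts as about the same, both in electronic energy in the gas phase. Next, the basis set alone is exchanged: set against B3LYP-D3(BJ)/def2-SVP, M06-2X/def2-TZVP//B3LYP-D3(BJ)/def2-SVP moves the barrier, counted from the reactant at its lowest located minimum, by 0.0 kcal/mol, which counts as about the same, both in electronic energy in the gas phase. The third test takes another functional on the basis set of the geometry's own level: set against B3LYP-D3(BJ)/def2-SVP, ωB97X-D/def2-SVP//B3LYP-D3(BJ)/def2-SVP moves the barrier, counted from the reactant at its lowest located minimum, by 0.2 kcal/mol, which counts as about the same, both in electronic energy in the gas phase.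

A shift is only a difference, so what are the heights themselves? With the saddle point and the minima on both sides kept as optimised at B3LYP-D3(BJ)/def2-SVP, the barrier in electronic energy above the reactant at its lowest located minimum in the gas phase comes to 20.7 kcal/mol at B3LYP-D3(BJ)/def2-SVP, 21.1 kcal/mol at M06-2X/6-311+G(d,p), 20.7 kcal/mol at M06-2X/def2-TZVP and 20.5 kcal/mol at ωB97X-D/def2-SVP.

One more quantity needs checking at each level: what separates `CCCC[C]OC` from `CCC/C=C/OC`? The calculation has a reaction energy of -50.5 kcal/mol in electronic energy between the separate, relaxed molecules of the two sides at B3LYP-D3(BJ)/def2-SVP in the gas phase. In the same order of levels, next stands a reaction energy of -48.9 kcal/mol in electronic energy between the separate, relaxed molecules of the two sides at M06-2X/6-311+G(d,p)//B3LYP-D3(BJ)/def2-SVP in the gas phase. Then comes a reaction energy of -49.4 kcal/mol in electronic energy between the separate, relaxed molecules of the two sides at M06-2X/def2-TZVP//B3LYP-D3(BJ)/def2-SVP in the gas phase. The fourth entry is a reaction energy of -50.2 kcal/mol in electronic energy between the separate, relaxed molecules of the two sides at ωB97X-D/def2-SVP//B3LYP-D3(BJ)/def2-SVP in the gas phase.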